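Question: how does `C=[C:7](C)[N:9](N)[CH2:5][CH:8]=[O:1]` break apart into `[C-]#[O+]`, `C=NN` and `C=CC` in a single step, how high is the barrier, and what does the transition state look like?

On seeing the structures, the forecaster pictured a cyclic hydrogen shift coupled to a fragmentation. The drawn structures fix the bookkeeping. H8 leaves the aldehyde carbon C8 and ends on the vinyl carbon C7. N9-C7 breaks, C5-C8 breaks, and the carbonyl fragment departs with O1. The forecaster reasoned that the lone pair on N9 would push toward C5 as the neighbouring carbon-carbon bond loosened. It reasoned that any carbanion character on C7 should be quenched by the arriving hydrogen. The forecaster argued that a hydrogen transfer through a ring this small would be geometrically awkward, and that expelling carbon monoxide would be costly in itself. A demanding climb was therefore expected. The forecaster thought that the hydrogen should sit roughly midway between its two carbons, with the forming bond guessed slightly longer than the breaking one. The forecaster judged that a synchronous reorganisation and a limited driving force should give a central transition state.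

Now the calculation, beginning with geometry. The optimised saddle point has a single imaginary frequency of 889i cm-1, and five of the six named atoms lie in its ring. In that mode C7-H8 makes up 48% of the stretching of the four forming and breaking bonds in the imaginary mode, and C8-H8 makes up 44% of the stretching of the four forming and breaking bonds in the imaginary mode. The hydrogen starts with C8-H8 measuring 1.12 Å at the reactant end of the path. For the new bond to the vinyl carbon the saddle point shows C7-H8 measuring 1.28 Å at the transition state. The forecast of 1.45 Å for C7-H8 was 0.17 Å too long. The bond to the aldehyde carbon appears as C8-H8 measuring 1.46 Å. On this length, the forecast of 1.40 Å for C8-H8 was 0.06 Å too short, which counts as a hit.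

The heavy atoms come next. The bond from nitrogen to the vinyl carbon begins with N9-C7 measuring 1.40 Å at the reactant end of the path and is found as N9-C7 measuring 2.03 Å at the transition state. The bond that releases the carbonyl fragment begins with C5-C8 measuring 1.52 Å at the reactant end of the path and is found as C5-C8 measuring 1.67 Å at the transition state.

How far has each bond come? For what follows, charges are IAO charges and bond orders are Wiberg bond orders in the IAO basis, at B3LYP-D3(BJ)/def2-SVP. At the hydrogen, C7-H8 has made 57% of its change in bond order at the transition state, and C8-H8 has made 58% of its change in bond order. Among the heavy-atom bonds, N9-C7 has made 61% of its change in bond order, while C5-C8 has made 23% of its change in bond order. Accordingly, the bond order of C5-C8 at the transition state, 0.75, is larger than that of N9-C7, 0.43. With C5-C8 lagging behind, the reorganisation is less synchronous than the forecaster expected. As for the sequence, along the path N9-C7 changes before C5-C8, and along the path the bonds change in one stage. Over the whole set, the four forming and breaking bonds have made 50% of their change in bond order on average at the transition state. The blind forecast that the transition state would be central holds: this is a central transition state.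

The energies remain. By convention, the level is ωB97M-V/def2-TZVP//B3LYP-D3(BJ)/def2-SVP in the gas phase and the energies are given in electronic energy, unless something else is named; a barrier is counted from the minimum at the reactant end of the path. The fragments end with a 7.8 kcal/mol reaction energy in electronic energy between the minima at the two ends of the path at ωB97M-V/def2-TZVP//B3LYP-D3(BJ)/def2-SVP in the gas phase. The climb to the saddle point comes out as a 76.9 kcal/mol barrier in electronic energy above the minimum at the reactant end of the path at ωB97M-V/def2-TZVP//B3LYP-D3(BJ)/def2-SVP in the gas phase. Regarding that height, the blind forecast of 48.0 kcal/mol for the barrier in electronic energy above the minimum at the reactant end of the path at ωB97M-V/def2-TZVP//B3LYP-D3(BJ)/def2-SVP in the gas phase was 28.9 kcal/mol too low.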